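`CC(C)(C)c1ccc[c:1]([O:3][C:8](C)=[S:9])c1>>CC(C)(C)c1ccc[c:1]([S:9][C:8](C)=[O:3])c1`

`C[C:8](=[S:9])[O:3][c:1]1cccc(C(=O)C(F)(F)F)c1>>C[C:8]([S:9][c:1]1cccc(C(=O)C(F)(F)F)c1)=[O:3]`

The two reactions drawn here belong to one class: read from left to right, each is a 1,3 shift of an aryl group from oxygen to sulfur in O-aryl thiono compounds.

Same reacting core in the tert-butyl member and the trifluoroacetyl member: a benzene ring whose carbon C1 carries O3, with O3 joined by a single bond to C8, and C8 holding a methyl group and a double bond to S9. Each starting molecule is an aryl ester of thioacetic acid, attached to the ring through oxygen, with sulfur as the thiocarbonyl atom. The bond changes are identical in the two reactions: C1-S9 forms and C1-O3 breaks, so the ring carbon trades its oxygen for sulfur. In the drawing, O3-C8 rises to a double bond and C8-S9 drops to a single bond.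

The one change sits on the ring. The tert-butyl member carries a tert-butyl group there, a quaternary carbon with three methyl groups. At the same ring position, the trifluoroacetyl member carries a trifluoroacetyl group, a ketone carbonyl bonded to the ring on one side and to a trifluoromethyl group on the other. That position is meta to C1: one ring carbon stands between them, and the group's ring carbon lies two bonds from C1. The group therefore stands on no atom that gains or loses a bond and on no neighbour of one.

The products are the matching aryl thioacetates: S9 links C1 to C8, and C8 carries O3 as its carbonyl oxygen beside the methyl group, with each member's ring group still in place.

No lower barrier is named where the two lie within 1.0 kcal/mol; the level and the medium stay the same throughout: B3LYP-D3(BJ)/def2-SVP, in the gas phase; a barrier means, for both members, the height above the reactant at its lowest located minimum; no structure is optimised anew for the other kind of energy: geometries and harmonic frequencies are those of B3LYP-D3(BJ)/def2-SVP; the free energies are for 298.15 K, each molecule taken as an ideal gas at 1 atm.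

The tert-butyl member comes to a barrier of 42.2 kcal/mol in electronic energy, the trifluoroacetyl member to one of 40.8 kcal/mol; between the two lies a gap of 1.4 kcal/mol, the trifluoroacetyl member being the lower.

In free energy the barrier is 40.5 kcal/mol for the tert-butyl member and 39.6 kcal/mol for the trifluoroacetyl member, a gap of 0.9 kcal/mol: too close to call.

The change from electronic energy to free energy moves the tert-butyl member's barrier by -1.7 kcal/mol and the trifluoroacetyl member's by -1.2 kcal/mol; the gap, the trifluoroacetyl member's barrier less the tert-butyl member's, goes from -1.4 kcal/mol to -0.9 kcal/mol: a move of 0.5 kcal/mol.

Across 160 counted pairs of 145 reactions in this class, by size, the median move is 1.4 kcal/mol for a barrier and 0.3 kcal/mol for a gap, and eight gaps of ten move by 0.5 kcal/mol or less; of the 41 pairs with a called gap in electronic energy the order is the same in free energy for 29, the other way round for none and too close to call for 12; the class's count takes in this pair too.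

With a further pair of the class in view, take the gap in electronic energy as the estimate of the gap in free energy, usually to within 0.5 kcal/mol; a barrier by itself moves by 1.4 kcal/mol in the median, at least twice as far as a gap (0.3 kcal/mol); how true the harmonic treatment is lies outside these numbers.

The gap of this pair moves by 0.5 kcal/mol, which lies within the 0.5 kcal/mol that covers eight cases of ten; the pair's order, called in electronic energy, comes too close to call in free energy.

How often such an estimate holds was counted on some computed cases of the class; for further cases it may hold less often.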